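How far off was the blind forecast for this step, and in which direction?

The forecaster could see the structures, the bonds that change and what was asked, and it could see no number from the calculation. This is what lay before it: `C(O[C@]([C@@H](NCCC1OCC(C)(CO1)C)CC(N)=O)([O-:6])[NH+:10]1CCCC1)C(F)(F)F.[c:7]1(cccc[nH:3]1)=[O:8]>>FC(F)(F)CO[C@]([N:10]1CCCC1)([C@@H](NCCC1OCC(CO1)(C)C)CC(=O)N)[OH:6].c1c[c:7]([n:3]cc1)[OH:8]`. The change drawn is a proton relay via 2-pyridone which converts a zwitterionic tetrahedral adduct into the neutral form.

Read the left side. In the substrate, O6 bears the negative charge and N10 the positive one, and both are bonded to the same carbon. H10 is bonded to N10. In the pyridone, H3 is bonded to N3, and O8 is the carbonyl oxygen on C7. On the right, O6-H3 and H10-O8 form, while N10-H10 and N3-H3 break.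

From these structures the forecaster reasoned that O6 should be strongly basic. It reasoned that the edge of the pyridone would lie across O6 and N10 with little reorganisation. The forecaster expected charge neutralisation to give a large driving force. Losing the preferred tautomer was thought to offset that only in part. The forecaster concluded that the barrier would come mainly from compressing the weak contacts between the partners and from a small adjustment of the heavy atoms. The forecaster pictured H3 as largely reaching O6, which would leave O8 a much better base. The forecaster judged the ammonium at N10 to be quite acidic. It expected the transition state to be early with respect to H10, with N10-H10 only modestly stretched and H10-O8 long. The forecaster guessed a figure for the barrier and one each for those two bonds.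

Now to the calculation. Both energies and geometries stem from OrbMol v2, a neural network potential. Values are gas-phase electronic energy, measured from the starting minimum; at the start of the path the molecules form one complex. Across the step the calculation finds a -0.6 kcal/mol reaction energy from the first minimum to the last, the products lying together as one complex. At this level, and from complex to complex, the step is less downhill than the forecaster expected. The reactants face a barrier of 4.0 kcal/mol. The blind forecast of 2.5 kcal/mol for the barrier proved 1.5 kcal/mol too low. A single conformer and arrangement of the partners was followed, and a lower one may exist.

Next, the geometry, and H3 comes up for a look. The reactant shows N3-H3 measuring 1.05 Å in the path's first minimum, and the saddle point shows N3-H3 of length 1.34 Å at the transition state. That same saddle point has O6-H3 at 1.15 Å at the transition state, and the product has O6-H3 of length 0.99 Å at the end of the path.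

Lengths are one measure, and bond orders are another. GFN2-xTB supplied the bond orders, of Wiberg's kind. At the saddle point H3 carries a bond order of 0.50 for O6-H3 in the transition state and a bond order of 0.37 for N3-H3. H10 carries a bond order of 0.70 for N10-H10 and a bond order of 0.19 for H10-O8. In the pyridone the calculation finds a bond order of 1.38 for O8-C7.

Now the lengths around H10, the two that were guessed. The reactant shows N10-H10 at 1.04 Å at the reactant end of the path, and the saddle point shows N10-H10 at 1.09 Å at the transition state. The guess of 1.18 Å for N10-H10 proved 0.09 Å too long. On the pyridone's side of H10, the product has H10-O8 measuring 1.01 Å at the product end of the path, and the saddle point has H10-O8 of length 1.50 Å at the transition state. The guess of 1.40 Å for H10-O8 came out 0.10 Å too short. The potential imitates ωB97M-V/def2-TZVPD. A correction fitted to DFT on like steps lowered the energy of the saddle point by three tenths of a kcal/mol. Zero-point energy is missing from the electronic energies, while a hydrogen moves in this step. Not drawn is a hydrogen bond at the start, from a hydrogen on nitrogen of the substrate to O6.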